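Begin at the reactant end of the path, before any bond has started to change: you have two ketenes, and nothing joins them yet. Here is the whole step as drawn: `C[C:6](C)=[C:9]=O.FC(F)(F)C=[C:5]=[O:2]>>C[C:6]1(C)[C:9](=O)[O:2]/[C:5]1=C\C(F)(F)F`. As drawn, from left to right, this step is a [2+2] cycloaddition of two ketenes to a 4-alkylidene beta-lactone (the diketene type).

So what are you looking at on the left? One ketene carries two methyl groups, and both sit on C6. C6 has a double bond to C9, and C9 has another double bond, to an oxygen that carries no label. The other ketene has the same chain of atoms with different groups on it. Its middle carbon is C5. C5 has a double bond to O2 on one side, and on the other side a double bond to a carbon bearing one hydrogen and the trifluoromethyl group. Notice the difference in position: the methyl groups stand directly on a reacting atom, C6, while the trifluoromethyl group stands one carbon away from C5.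

Which atoms meet? The new bond C6-C5 forms between the methyl-bearing carbon of one ketene and the middle carbon of the other. The new bond C9-O2 forms between the middle carbon of the dimethyl ketene and the oxygen of the trifluoromethyl ketene. That makes two bonds that form. And what happens to the double bonds at those four atoms? C6-C9 drops to a single bond, and C5-O2 drops to a single bond.

Now read the right-hand side. The product has a four-membered ring. Walk round it: C6 to C9, C9 to O2, O2 to C5, C5 back to C6. What does each of these atoms bear? C6 holds its two methyl groups and now has four carbon neighbours. C9 keeps its double bond to the unlabelled oxygen, and with O2 beside it that gives the ester group of the lactone. O2 has two single bonds, to C9 and to C5. C5 keeps its outer double bond, and the carbon at the far end of it still bears the hydrogen and the trifluoromethyl group. The methyl groups, the trifluoromethyl group and the oxygen on C9 come through the step as they went in, and all the change sits at C6, C9, O2 and C5.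

How far a bond has come means the share that it has made of its change in Wiberg bond order between the path's two ends; energies are electronic, at B3LYP-D3(BJ)/def2-SVP, in the gas phase, counted from the complex of the two partners. This step's barrier is 18.1 kcal/mol and its reaction energy -25.3 kcal/mol. The saddle point in numbers: C6-C5 1.68 Å (bond order 0.68) and C9-O2 2.41 Å (bond order 0.12). On the mean the two forming bonds have come 41% of their way at the saddle point; the 251 steps of its class computed alike show a median of 33%, eight of ten between 26% and 44%: this step lies inside that span. Of these steps the half with a reaction energy of -30.8 kcal/mol or under has its saddle points at a median of 28%, the other half at 39%: in this class the bonds have come less far at the saddle points of the more downhill steps; this step is of the less downhill half. Beside two other classes computed alike, from the most downhill on, each with its median reaction energy and the median of how far the bonds have come at its saddle points: 78 steps of the kind a Diels-Alder reaction with an alkyne as the dienophile: -54.9 kcal/mol, 29%; this step's own class, 251 steps: -30.8 kcal/mol, 33%; 67 steps of the kind a [1,7]-sigmatropic hydrogen shift: -3.7 kcal/mol, 49%. Of every 100 steps of this step's class 97 have the bond in C6-C5's place further along at the saddle point, 0 the one in C9-O2's place, and in 3 the two are level or no call can be made; in this step C6-C5 is the further along. A next step of this step's class has 11 points to allow for around the class's median: eight of ten or more of its steps keep within that; less far the more downhill that next step is.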